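In `C[SiH2:5][CH2:6]/[CH:8]=[CH:1]/Cc1ccccc1>>C[SiH2:5][C@@H:1](Cc1ccccc1)[CH:8]=[CH2:6]`, Si5-C1 forms. In the same step, Si5-C6 breaks. As drawn, from left to right, this step is a 1,3-silyl shift of an allylsilane. The reactant `C[SiH2:5][CH2:6]/[CH:8]=[CH:1]/Cc1ccccc1` is an open-chain alkene in which Si5 carries one methyl group and two hydrogens and is bonded to the methylene carbon C6. C6 is joined to C8, and C8 is joined to C1 by a double bond, drawn trans, with C6 on one side and the benzyl carbon on the other. C1 bears one hydrogen and a benzyl group, a methylene carbon attached to a phenyl ring. The product `[CH2:6]=[CH:8][C@H:1](Cc1ccccc1)[SiH2:5]C` is an isomer of the reactant, a silane in which Si5 is attached to C1 and to its methyl group. C6-C8 rises to a double bond and C8-C1 drops to a single bond. C6 is now a terminal methylene carbon, and C6 and C8 make up a vinyl group on C1. C1 bears four different substituents: its hydrogen, the benzyl group, the silyl group and the vinyl group. The reactant has no stereocentre, whereas C1 in the product is one, drawn with a single defined configuration. Reaction energies are differences between the reactant and the product, each at its lowest located minimum; only the level of the energy changes: the geometries are those of B3LYP-D3(BJ)/def2-SVP; the energies are electronic, in the gas phase. This step's reaction energy is 6.0 kcal/mol at B3LYP/def2-SVP and 3.7 kcal/mol at B3LYP-D3(BJ)/def2-SVP, a shift of -2.3 kcal/mol. For this class (227 counted steps), the median shift is -2.0 kcal/mol and eight of ten fall between -2.8 kcal/mol and -0.7 kcal/mol; among those counted, this step lies inside that span. For a further step of this class, the reaction energy at B3LYP-D3(BJ)/def2-SVP is estimated as the one at B3LYP/def2-SVP less 2.0 kcal/mol, allowing 1.3 kcal/mol (how far the span above reaches from its median); the margin is on the shift between the two levels alone, not on how accurate either level is. This step by the rule: 6.0 kcal/mol less 2.0 kcal/mol comes to 4.0 kcal/mol; the calculation at B3LYP-D3(BJ)/def2-SVP has 3.7 kcal/mol; 0.3 kcal/mol apart, inside the margin.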